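What could the forecaster see? The structures, the bonds that change, the level and the medium. What could it not see? Any number of the calculation. I begin from the same place, with the step as drawn: `c1coc([C:8](COC/[CH:3]=[CH:6]/[CH:5]=[CH2:9])=[CH2:7])c1>>c1coc([C@:8]23COC[C@@H:3]2[CH:6]=[CH:5][CH2:9][CH2:7]3)c1`.

As drawn, from left to right, this step is an intramolecular Diels-Alder reaction.

I read the structure piece by piece. The diene runs through C3, C6, C5 and C9. The dienophile is the terminal double bond between C8 and C7. C8 also carries the furyl group. A methylene, an ether oxygen and a second methylene link C8 to C3. Two bonds form, C9-C7 and C3-C8. C5-C6 rises to a double bond. C9-C5, C6-C3 and C7-C8 drop to single bonds. The product has a six-membered carbocycle fused to a five-membered ring that holds the oxygen. This path has a trans ring fusion at the saddle point.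

Now I retell the forecast, one question at a time. I take the height of the barrier to begin with. The forecaster reasoned that neither partner was strongly activated. It expected little polarization to help. The forecaster thought the short tether would pay part of the entropic cost. It thought the same tether would also force a twisted geometry. The forecaster judged the trans fusion to be the harder one for a five-membered tether ring. It concluded with one value for the barrier.

I move on to the two distances. The forecaster expected C9-C7 to be the more advanced bond, joining two unsubstituted terminal carbons. It expected bond formation at C8 to trail, with C8 becoming a quaternary carbon that bears the furyl group. The forecaster concluded with one distance for each bond.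

One question remains, the place of the transition state on the path. The forecaster reasoned that both bonds would still be long. It expected the diene to be far from pyramidalized. The forecaster judged the transition state central, since one bond should be quite advanced.

I have all the expectations in front of me. I test them in the same sequence.

The level is ωB97M-V/def2-TZVP//B3LYP-D3(BJ)/def2-SVP in the gas phase and the energies are given in electronic energy with zero-point energy, unless something else is named; a barrier is counted from the minimum at the reactant end of the path. Now I take the climb itself, method by method. Keeping the structures of the saddle point and of the minima on both sides as B3LYP-D3(BJ)/def2-SVP gave them, the barrier in electronic energy with zero-point energy above the minimum at the reactant end of the path in the gas phase is 18.1 kcal/mol at B3LYP-D3(BJ)/def2-SVP, 22.1 kcal/mol at B3LYP/6-31G(d), 20.2 kcal/mol at B3LYP-D3(BJ)/def2-TZVP, 15.3 kcal/mol at PBE0-D3(BJ)/def2-SVP and 22.7 kcal/mol at ωB97M-V/def2-TZVP. The blind forecast of 25.0 kcal/mol for the barrier in electronic energy with zero-point energy above the minimum at the reactant end of the path at ωB97M-V/def2-TZVP//B3LYP-D3(BJ)/def2-SVP in the gas phase came out 2.3 kcal/mol too high. For the whole step I write down a -29.8 kcal/mol reaction energy in electronic energy with zero-point energy between the minima at the two ends of the path at ωB97M-V/def2-TZVP//B3LYP-D3(BJ)/def2-SVP in the gas phase.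

I go to the saddle point. It has a single imaginary frequency of 445i cm-1. Of the stretching of the two forming bonds in the imaginary mode, C9-C7 makes up 70%.

I take the terminal bond now. The optimised structure has a C9-C7 distance of 2.18 Å at the transition state. The forecast of 2.15 Å for C9-C7 came out 0.03 Å too short, which counts as a hit. I turn to the bond at the quaternary carbon. Here the calculation has a C3-C8 distance of 2.33 Å. The forecast of 2.45 Å for C3-C8 came out 0.12 Å too long, which counts as a hit.

How far have the bonds come? The charges are IAO charges and the bond orders are of Wiberg's kind, in the IAO basis, at B3LYP-D3(BJ)/def2-SVP. I check the charges on the two ring-fusion carbons. C3 has a charge of -0.16 e on C3 at the reactant end of the path and a charge of -0.13 e on C3 at the transition state. C8 has a charge of -0.01 e on C8 at the reactant end of the path and a charge of -0.02 e on C8 at the transition state. I write down the forming bonds, with C9-C7 with a bond order of 0.42 and C3-C8 with a bond order of 0.25. Around them I note C5-C6 with a bond order of 1.37, C9-C5 with a bond order of 1.49 and C6-C3 with a bond order of 1.51. The dienophile keeps C7-C8 with a bond order of 1.44. C9-C7 stands at 42% of its change in bond order. C3-C8 stands at 26% of its change in bond order. The two forming bonds have made 34% of their change in bond order on average. The structure has a synchronicity of 0.78 at the transition state. Along the path the bonds change in one stage. The blind forecast that the transition state would be central does not hold: the transition state is early.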